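Consider first the groups on the atoms that will react. In `C/[N+:6]([CH2-:2])=[CH:4]/c1ccc(F)cc1` the nitrogen N6 carries a methyl group and a formal positive charge. It stands between C2, a methylene end with a formal negative charge, and C4, a carbon with one hydrogen that bears the fluorophenyl group. In `C[C:5]#[C:3]Br` the triple bond joins C3, which bears a bromine atom, to C5, which bears a methyl group. The two ends of each molecule carry different groups, so two pairings are open. Which end of the triple bond meets C2, and which meets C4?

The bromo-bearing carbon at substituted carbon path is drawn as `C/[N+:6]([CH2-:2])=[CH:4]/c1ccc(F)cc1.C[C:5]#[C:3]Br>>C[N:6]1[CH2:2][C:5](C)=[C:3](Br)[C@H:4]1c1ccc(F)cc1`. Here C4-C3 forms and C2-C5 forms. The product `C[C:5]1=[C:3](Br)[C@@H:4](c2ccc(F)cc2)[N:6](C)[CH2:2]1` has a ring of five atoms in which the bromine-bearing C3 is joined to the aryl-bearing C4, while the methyl-bearing C5 is joined to the methylene carbon C2. The bromo-bearing carbon at unsubstituted carbon path is drawn as `C/[N+:6]([CH2-:2])=[CH:4]/c1ccc(F)cc1.C[C:5]#[C:3]Br>>C[N:6]1[CH2:2][C:3](Br)=[C:5](C)[C@H:4]1c1ccc(F)cc1`. Here C4-C5 forms and C2-C3 forms. Its product `C[C:5]1=[C:3](Br)[CH2:2][N:6](C)[C@@H:4]1c1ccc(F)cc1` has the same ring atoms in the other arrangement, with C3 joined to C2 and C5 joined to C4. On each path C4-N6 drops to a single bond. The triple bond between C3 and C5 ends as the double bond of the ring.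

From these structures the forecaster reasoned that C2, a bare methylene carbon, would carry the larger share of the negative charge and of the frontier orbital. It thought that the aryl group on C4 would spread part of that charge into its ring and shield that end. The forecaster expected that bromine would leave C3 as the electron-poor end of the triple bond and that the methyl group would make C5 slightly richer. The forecaster reasoned that matching the richest carbon of the one molecule with the poorest carbon of the other would pair C2 with C3. It argued further that bromine next to the aryl-bearing C4 would be a worse contact than methyl in that place. The forecaster expected that the path with the bromo-bearing carbon at the unsubstituted carbon would have the lower barrier.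

What follows is electronic energy at ωB97M-V/def2-TZVP on geometries from B3LYP-D3(BJ)/def2-SVP in the gas phase, with each barrier counted from the separated molecules, wherever nothing else is named. The blind forecast that the bromo-bearing carbon at unsubstituted carbon path would have the lower barrier does not hold: the barrier in electronic energy above the separated molecules at ωB97M-V/def2-TZVP//B3LYP-D3(BJ)/def2-SVP in the gas phase on the bromo-bearing carbon at substituted carbon path, 2.3 kcal/mol, and that on the bromo-bearing carbon at unsubstituted carbon path, 1.7 kcal/mol, are about the same.

The saddle points come next. At each transition state the reacting atoms form a ring of five atoms. How far each new bond has come is read from two quantities, its length and its bond order, and by bond order is meant the Wiberg bond order in the IAO basis, at B3LYP-D3(BJ)/def2-SVP.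

Take the path that joins C4 to C3 and C2 to C5. There, C2-C5 at the transition state of the bromo-bearing carbon at substituted carbon path, 2.52 Å, is shorter than C4-C3, 2.56 Å. In bond order, C4-C3 has made 17% of its change in bond order at the transition state of the bromo-bearing carbon at substituted carbon path, and C2-C5 has made 19% of its change in bond order. In the calculation, at the transition state of the bromo-bearing carbon at substituted carbon path, C2-C5 and C4-C3 are about equally far along.

Now take the path that joins C4 to C5 and C2 to C3. At its saddle point, C4-C5 at the transition state of the bromo-bearing carbon at unsubstituted carbon path, 2.69 Å, is longer than C2-C3, 2.40 Å. In bond order, C4-C5 has made 14% of its change in bond order at the transition state of the bromo-bearing carbon at unsubstituted carbon path, and C2-C3 has made 22% of its change in bond order. For the position of the saddle points along the two paths, the transition state is early in both paths.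

Placed directly side by side, the barrier in electronic energy above the separated molecules at ωB97M-V/def2-TZVP//B3LYP-D3(BJ)/def2-SVP in the gas phase of the bromo-bearing carbon at unsubstituted carbon path and that of the bromo-bearing carbon at substituted carbon path lie 0.6 kcal/mol apart, which counts as about the same. The bromo-bearing carbon at unsubstituted carbon path and the bromo-bearing carbon at substituted carbon path lie too close to name a winner.

The two products can be set side by side as well: the reaction energy in electronic energy between the separate, relaxed molecules of the two sides at ωB97M-V/def2-TZVP//B3LYP-D3(BJ)/def2-SVP in the gas phase on the bromo-bearing carbon at substituted carbon path, -92.9 kcal/mol, and that on the bromo-bearing carbon at unsubstituted carbon path, -93.3 kcal/mol, are about the same. A last comparison takes up the two barriers at the level of the geometries: the barrier in electronic energy above the separated molecules at B3LYP-D3(BJ)/def2-SVP in the gas phase on the bromo-bearing carbon at substituted carbon path, -0.2 kcal/mol, and that on the bromo-bearing carbon at unsubstituted carbon path, -0.9 kcal/mol, are about the same.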